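The forecaster had the drawn structures, the bonds that change, the level and the medium to work from, and it had no number from the calculation. The step as drawn is `CC1(C[S@+:5](CCOC(=O)N2CCN(c3cc4c(cc3F)c(=O)c(C(=O)[O-])cn4C3CC3)CC2)[O-:4])COC1.[Br:2][CH2:7]C=C>>C=C[CH2:7][O:4][S@@+:5](CCOC(=O)N1CCN(c2cc3c(cc2F)c(=O)c(C(=O)[O-])cn3C2CC2)CC1)CC1(C)COC1.[Br-:2]`. What happens here is a substitution of halide by an anion. In the drawn substrate O4 carries a formal negative charge and is bonded to S5, which carries a formal positive charge and two carbon chains. In the allyl bromide, C7 is the methylene carbon next to the vinyl group, and it carries Br2. As drawn, O4-C7 forms and C7-Br2 breaks.

The forecaster pictured O4 attacking C7 from the back and bromide leaving. It reasoned that charge would separate as the two partners reacted. The forecaster assumed that the distant carboxylate would matter little. It reasoned that little would stabilise the departing bromide, which should make the barrier harder to meet. The forecaster judged O4 a fairly poor nucleophile toward carbon, since its lone pairs should be polarised toward sulfur. It thought the new sulfur-oxygen unit would not be very stable. Two features should help: bromide as a good leaving group, and overlap of the vinyl group with the breaking and forming bonds. The forecaster reasoned that charge separation would demand considerable stretching. It expected C7-Br2 to be stretched well beyond its normal length, and it expected O4-C7 to remain above its final length.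

The origin of the structures and energies is the neural network potential OrbMol v2. Energies are gas-phase electronic energy, counted from the two partners' complex, unless noted. The step carries a barrier of 23.5 kcal/mol. The blind forecast of 28.0 kcal/mol for the barrier came out 4.5 kcal/mol too high. The path was traced from one initial conformer.

The next question concerns the bonds themselves. GFN2-xTB provided charges and Wiberg bond orders. The saddle point shows an O4-C7 bond order of 0.33 at the transition state and a C7-Br2 bond order of 0.43, beside an S5-O4 bond order of 1.52. On the two partners, the substrate has given up charge at the saddle point, and the allyl bromide has taken up charge at the saddle point.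

The lengths complete the comparison. The reactant side has C7-Br2 at 1.97 Å at the path's reactant end, and the optimised saddle point shows C7-Br2 at 2.59 Å at the transition state. The forecast of 2.55 Å for C7-Br2 came out 0.04 Å too short. For the new bond, the product side has O4-C7 measuring 1.48 Å at the path's product end, and the saddle point has an O4-C7 separation of 1.94 Å in the transition structure. The guess of 1.98 Å for O4-C7 was 0.04 Å too long. The potential imitates ωB97M-V with def2-TZVPD.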